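What could a forecaster see here, and what could it not? It saw the structures: `c1(-c2ccco2)ncc(cn1)[CH:4]=[O:5].[C@H]1([C:3]([OH:6])=O)[N:8]([C:2]2=[CH:7]COCC2)CCC1>>n1c(-c2ccco2)ncc(c1)[C@@H:4]([C@@H:7]1/[C:2](CCOC1)=[N+:8]1\[C@@H](CCC1)[C:3]([O-:6])=O)[OH:5]`. It saw which bonds change, the level and the medium, and it saw no number of the calculation. The change drawn is an addition of a proline enamine to an aldehyde.

The drawing alone settles a few matters. In the reactants, C4 is the aldehyde carbon, double bonded to O5, and it stands on a pyrimidine ring that bears a furan ring. C7 is a ring carbon double bonded to C2, and C2 carries N8 of the proline unit. H6 sits on O6 of the carboxylic acid. In the product, C4-C7 forms, O5-H6 forms and H6-O6 breaks, and N8 bears a positive formal charge and O6 a negative one. The drawing leaves three things open: how high the barrier is, how long C4-C7 is at the saddle point, and how long O5-H6 is there.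

The forecaster reasoned that C7 would attack C4 and that the acid would pass H6 to O5. It judged that the pyrimidine ring would make the aldehyde a strong electrophile. It thought that the enamine would be an electron-rich donor. Both factors should lessen the intrinsic cost of the step. The forecaster reasoned that charge separation would be costly in the gas phase unless the proton moved as C4-C7 formed. It expected C4-C7 to look like a partly formed bond typical of such additions. The forecaster pictured the proton between the two oxygens but closer to O5. It thought that alkoxide character would build quickly. The forecaster argued that the attraction between acid and aldehyde would offset much of the cost. It assumed that dispersion contact between the large aldehyde and the enamine would do the same.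

What stands behind the numbers that answer these questions? Both energies and geometries are those of a neural network potential, OrbMol v2. The measure is gas-phase electronic energy, from the separate molecules.

How high, then, is the saddle point? The calculation arrives at a barrier that comes to 6.7 kcal/mol. The blind guess of 4.0 kcal/mol for the barrier proved 2.7 kcal/mol too low. The balance between the two sides is a reaction energy of -6.7 kcal/mol between the isolated, relaxed molecules of both sides. One initial conformer lies behind the barrier.

Now the carbon skeleton. The computed saddle point has C4-C7 of length 1.96 Å at the saddle. The forecast of 2.00 Å for C4-C7 turned out 0.04 Å too long. The product has C4-C7 measuring 1.59 Å at the product end.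

A length alone leaves open what the bonds around it are doing, and a second measure is needed. The bond orders are of Wiberg's kind, from GFN2-xTB. The saddle point shows a bond order of 0.46 for C4-C7 at the saddle point, beside a bond order of 1.28 for C2-C7 and a bond order of 1.43 for N8-C2. The two carbon-oxygen bonds show a bond order of 1.36 for O5-C4 and a bond order of 1.28 for O6-C3.

That leaves the proton. Its two bonds at the saddle point show a bond order of 0.56 for H6-O6 and a bond order of 0.27 for O5-H6. What are the yardsticks for its distances? The acid has H6-O6 measuring 0.98 Å at the reactant end, and the product has O5-H6 of length 1.00 Å in the path's last minimum. The saddle point has an H6-O6 separation of 1.09 Å in the transition state and O5-H6 measuring 1.34 Å at the saddle. The guess that the proton would lie closer to O5 did not hold, as it is still closer to O6. The forecast of 1.20 Å for O5-H6 proved 0.14 Å too short. The potential was built to copy ωB97M-V in def2-TZVPD. The energy of the saddle point was lowered by three tenths of a kcal/mol, a correction fitted to DFT on related steps. Zero-point energy is missing from the electronic energies, and a hydrogen moves in this step.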